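Let us begin with what the forecaster could see, and what not: the two structures on the board, the bonds that change, the level, the medium and what was asked, and not a single number of the calculation. We write the step out as it stood: `CCOc1cc[n:3]cc1.C=C[CH2:5][Br:7]>>C=C[CH2:5][n+:3]1ccc(OCC)cc1.[Br-:7]`. As drawn, from left to right, this step is a Menshutkin-type alkylation of an azine at nitrogen by an alkyl halide. Partner A is `CCOc1cc[n:3]cc1`, which bears N3, and partner B is `C=C[CH2:5][Br:7]`, which bears C5 and Br7.

We read the drawing slowly. Partner A has a six-membered ring with one nitrogen in it. That nitrogen is N3, and the ethoxy group stands on the ring carbon across from it. Partner B is a chain of three carbons with a double bond at one end. C5 is the methylene carbon at the other end, joined to Br7. N3-C5 forms and C5-Br7 breaks. On the right of the arrow N3 carries a formal positive charge and Br7 has left as bromide.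

The forecaster reasoned that the ethoxy group would push electron density into the ring and raise it on N3. It reasoned that N3 would then be a stronger nucleophile. The forecaster argued that C5 should be an excellent site for backside displacement, with the double bond next to it easing the way. It reasoned that bromide would be a good leaving group. The forecaster expected the medium to stabilise the charge separation, since neutral partners would become an ion pair. The forecaster thought that the ethoxy group and the double bond should bring the barrier down from that of an aliphatic case, and it guessed one figure for the barrier above the complex. The forecaster pictured C5-Br7 at the saddle point stretched well beyond its resting length. It expected N3-C5 there to be still rather long against the bond in the product. The forecaster judged that the two bonds would change roughly in step, and it concluded that the transition state would be central.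

Now the calculation. The path has a single stage, and its saddle point has a single imaginary frequency of 331i cm-1. Within that mode, N3-C5 makes up 49% of the stretching of the two forming and breaking bonds in the imaginary mode, and C5-Br7 makes up 51% of the stretching of the two forming and breaking bonds in the imaginary mode.

We turn to the bond that breaks. The computed path begins with a C5-Br7 distance of 2.01 Å at the reactant end of the path and reaches a C5-Br7 distance of 2.50 Å at the transition state. The forecast of 2.45 Å for C5-Br7 came out 0.05 Å too short, which counts as a hit. The new bond ends up with an N3-C5 distance of 1.49 Å at the product end of the path, and the saddle point has an N3-C5 distance of 2.32 Å at the transition state. The forecast of 2.10 Å for N3-C5 came out 0.22 Å too short. The attack geometry has an angle N3-C5-Br7 of 163° at the transition state.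

How far have the bonds come at that point? By bond order is meant the Wiberg bond order in the IAO basis, by charge the IAO charge, at B3LYP-D3(BJ)/ma-def2-SVP (with p functions on hydrogen). The optimised structure carries a bond order of 0.23 for N3-C5 at the transition state and a bond order of 0.46 for C5-Br7. N3-C5 stands at 24% of its change in bond order, and C5-Br7 stands at 51% of its change in bond order. On average the two forming and breaking bonds stand at 38% of their change in bond order, alongside a synchronicity of 0.65 at the transition state. By bond order, the two bonds are less in step than the forecaster judged, with C5-Br7 ahead of N3-C5. The blind forecast that the transition state would be central does not hold: the saddle point is early.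

Where does the charge go? On the leaving atom the path starts with Br7 with a charge of -0.15 e at the reactant end of the path, and the saddle point has Br7 with a charge of -0.60 e at the transition state. Between the molecules, partner A has given up 0.20 e of charge at the transition state, and partner B has taken up 0.20 e of charge at the transition state.

Now the energies, and one convention for them: unless something else is named, an energy here is an electronic energy at ωB97X-D/def2-TZVP on geometries from B3LYP-D3(BJ)/ma-def2-SVP (with p functions on hydrogen) in a conductor-like polarizable continuum model of acetonitrile, and a barrier is counted from the complex of the two partners; the geometries were optimised in that medium too. On the frontier orbitals, the gap from the HOMO of partner B to the LUMO of partner A at B3LYP-D3(BJ)/ma-def2-SVP (with p functions on hydrogen), 6.7 eV, is larger than the gap from the HOMO of partner A to the LUMO of partner B at B3LYP-D3(BJ)/ma-def2-SVP (with p functions on hydrogen), 5.7 eV. Across the whole path we have a reaction energy of -23.9 kcal/mol in electronic energy between the minima at the two ends of the path at ωB97X-D/def2-TZVP//B3LYP-D3(BJ)/ma-def2-SVP (with p functions on hydrogen) in a conductor-like polarizable continuum model of acetonitrile.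

Each partner pays for its distortion: the electronic distortion energy of partner A at B3LYP-D3(BJ)/ma-def2-SVP (with p functions on hydrogen) in a conductor-like polarizable continuum model of acetonitrile, 1.1 kcal/mol, is smaller than that of partner B, 12.8 kcal/mol. Against that stands an electronic interaction energy of -6.7 kcal/mol between the two distorted partners at the transition state at B3LYP-D3(BJ)/ma-def2-SVP (with p functions on hydrogen) in a conductor-like polarizable continuum model of acetonitrile. The 1.1 kcal/mol of electronic energy to distort partner A, the 12.8 kcal/mol of electronic energy to distort partner B and the electronic interaction energy of -6.7 kcal/mol between them add up to the barrier of 7.2 kcal/mol in electronic energy above the separated molecules at B3LYP-D3(BJ)/ma-def2-SVP (with p functions on hydrogen) in a conductor-like polarizable continuum model of acetonitrile. The figure we came for is a barrier of 16.7 kcal/mol in electronic energy above the complex of the two partners at ωB97X-D/def2-TZVP//B3LYP-D3(BJ)/ma-def2-SVP (with p functions on hydrogen) in a conductor-like polarizable continuum model of acetonitrile. The blind forecast of 21.0 kcal/mol for the barrier in electronic energy above the complex of the two partners at ωB97X-D/def2-TZVP//B3LYP-D3(BJ)/ma-def2-SVP (with p functions on hydrogen) in a conductor-like polarizable continuum model of acetonitrile came out 4.3 kcal/mol too high.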